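`[H]/N=[CH:4]\[C:6](O)=[CH:9]/C`

A hydroxyl group on C6, a methyl group and one hydrogen on C9, H4 and an imine nitrogen on C4: that is what surrounds the reacting atoms in `[H]/N=[CH:4]\[C:6](O)=[CH:9]/C>>C[CH2:9][C:6](O)=[C:4]=N`. A class here gathers steps in which the same bonds change; in this step a carbon-hydrogen bond forms, a carbon-hydrogen bond breaks, a carbon-carbon single bond becomes a double bond and a carbon-carbon double bond becomes a single bond; its fellow members are steps that start from one molecule, from a public data set, recomputed here. Of a structure only the changing bonds, and which of them have an atom in common, decide on membership; 8 non-hydrogen atoms is the largest member's size.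

The reactant is an open chain with no ring anywhere: an imine whose carbon, C4, is joined directly to the enol carbon C6, and C6 has its double bond to C9. The imine double bond and the enol double bond are conjugated across the single bond between C4 and C6. The imine nitrogen carries a hydrogen of its own. Reactant and product are isomers, and neither carries a formal charge. Keep the three carbons straight: C6 is the middle one, with C4 and C9 on either side of it, so C9 lies two bonds from C4 along the chain. H4 is the atom that changes place: C4-H4 breaks and C9-H4 forms in the same step. At the saddle point the reacting atoms form a ring of four atoms: H4, C4, C6 and C9. C6-C4 rises to a double bond, and C6-C9 drops to a single bond. The product `C[CH2:9][C:6](O)=[C:4]=N` has cumulated double bonds running from C6 through C4 to the nitrogen, with no hydrogen left on C4, and an ethyl group on C6 whose methylene carbon is C9.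

Counted from the minimum at the reactant end of the path: electronic energies, gas phase, geometries from B3LYP-D3(BJ)/def2-SVP throughout. At B3LYP/def2-SVP this step's barrier is 77.2 kcal/mol, at B3LYP-D3(BJ)/def2-SVP 77.4 kcal/mol: a move by +0.2 kcal/mol. In its class, 194 steps computed alike, the same change comes to -0.1 kcal/mol in the median and to between -0.6 kcal/mol and +0.3 kcal/mol in eight of ten: this step lies inside that span. In the median the class hardly moves, by -0.1 kcal/mol: what matters is the allowance; the barrier at B3LYP-D3(BJ)/def2-SVP of a next step computed alike is estimated by its barrier at B3LYP/def2-SVP with the class's median added, give or take 0.5 kcal/mol: in the class itself that held for eight of ten or more of the steps. For this step the sum of 77.2 kcal/mol and the median is 77.1 kcal/mol; the barrier at B3LYP-D3(BJ)/def2-SVP is 77.4 kcal/mol, 0.3 kcal/mol away, within the allowance; without the median the distance is 0.2 kcal/mol; here the barrier at B3LYP/def2-SVP taken as it is lies nearer than the sum. This step is itself among the 194 steps counted.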